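Question: how far along its path does the saddle point of this step lie, and where does that place stand among the steps of its class?

The groups on and next to the reacting atoms can be read from the labelled reaction, `[CH2:4]=[O+:6][O-:9].CC(C)[C:1](C)=[CH2:5]>>CC(C)[C@@:1]1(C)[CH2:4][O:6][O:9][CH2:5]1`. The reactant `[CH2:4]=[O+:6][O-:9]` has three heavy atoms in a chain. C4 is a methylene carbon that carries two hydrogens and no other group, and it is double-bonded to O6. O6 is singly bonded to the terminal oxygen O9. O6 bears the formal positive charge and O9 the formal negative charge. The reactant `[CH2:5]=[C:1](C)C(C)C` has one double bond, C1-C5, with two different ends. C5 is a methylene end and carries two hydrogens. C1 carries no hydrogen: it bears a methyl group and an isopropyl group. The central carbon of that isopropyl group stands next to C1 and carries one hydrogen and two methyl groups. The product `CC(C)[C:1]1(C)[CH2:4][O:6][O:9][CH2:5]1` is a saturated five-membered ring with two adjacent oxygen atoms and no formal charges. Going round it from C1, the atoms run C4, O6, O9, C5 and back to C1.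

The step drawn here, read from left to right, is a 1,3-dipolar cycloaddition of a carbonyl oxide to an alkene.

Two bonds form in this step, and no bond breaks as drawn. C4-C1 forms between the methylene carbon of the carbonyl oxide and the substituted carbon of the alkene. O9-C5 forms between the terminal oxygen and the methylene end of the alkene. C4-O6 drops to a single bond. C1-C5 drops to a single bond. The two formal charges on O6 and O9 are gone in the product. The methyl and isopropyl groups remain on C1, which ends up with four carbon neighbours: the methyl carbon, the central carbon of the isopropyl group, C4 and C5. The bonds that change lie outside these two groups. C5 and C4 end as ring methylene groups, each still with its two hydrogens.

A bond's progress is the share made of its change in Wiberg bond order from end to end of the path; the energies, electronic, in the gas phase, at B3LYP-D3(BJ)/def2-SVP, count from the complex of the two partners. The barrier comes to 3.3 kcal/mol, the reaction energy to -57.1 kcal/mol. The saddle point in numbers: C4-C1 2.38 Å (bond order 0.23) and O9-C5 2.39 Å (bond order 0.21). At the saddle point the two forming bonds have come 22% of their way on the mean; its class, 66 steps computed alike, has a median of 21%, with eight of ten from 17% to 27%: this step lies inside that span. Cut in two at their median reaction energy, -52.5 kcal/mol, these steps part so: the more downhill half has its saddle points at a median of 20%, the other half at 25%: in this class the bonds have come less far at the saddle points of the more downhill steps; this step is of the more downhill half. Over 154 classes computed alike the classes' saddle points lie at a median of 26% in the most downhill third of the classes, by their median reaction energies (-108.0 kcal/mol to -35.0 kcal/mol), of 39% in the middle third and of 51% in the third at the uphill end (-10.0 kcal/mol to +38.3 kcal/mol); this step's class, at -52.5 kcal/mol, stands in the first third; for related steps textbooks know this direction, the more downhill the earlier the saddle point, as the Hammond postulate. In this step's class the bonds have come within 6 points of the class's median in eight of ten or more of the steps: so much to allow for on a next step of the class; less far the more downhill that next step is.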